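What is the barrier of the step `CC[c:4]1o[cH:3][cH:2][cH:8]1.CC/[CH:9]=[N:7]/C>>CC[C@@:4]12O[C@@H:3]([CH:2]=[CH:8]1)[N:7](C)[C@H:9]2CC`, and on what does its value depend? In `CC[c:4]1o[cH:3][cH:2][cH:8]1` an ethyl group sits on C4, while C3 carries only hydrogen, and the ring oxygen joins these two carbons. In `CC/[CH:9]=[N:7]/C` C9 bears an ethyl group and N7 a methyl group. C4-C9 and C3-N7 form. C9-N7 drops to a single bond, C4-C8 and C2-C3 drop to single bonds, and C8-C2 rises to a double bond. In `CC[C@@:4]12O[C@@H:3]([CH:2]=[CH:8]1)[N:7](C)[C@H:9]2CC` the oxygen bridges C4 and C3.

The step drawn here, read from left to right, is a hetero-Diels-Alder reaction of a diene with a heterodienophile.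

From these structures one would expect a demanding step, since the furan ring should give up its aromatic stabilization. The forecaster reasoned that this imine would lack an electron-withdrawing group to lower its empty orbital. It thought the frontier orbital match poor. The forecaster judged the ethyl group on C4 a mild donor. It expected that group to raise the diene somewhat. On the reaction energy the forecaster argued that two new sigma bonds should replace two pi bonds. It reasoned that the bicyclic frame and the lost stabilization would eat much of that gain. The forecaster concluded that the step should be downhill in electronic energy, with a smaller gain than simple partners would give.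

To put a number on the question, unless something else is named, an energy here is an electronic energy at ωB97M-V/def2-TZVP on geometries from B3LYP-D3(BJ)/def2-SVP in the gas phase and a barrier is counted from the separated molecules. The calculation places the saddle point at a 30.7 kcal/mol barrier above the separated molecules, in electronic energy at ωB97M-V/def2-TZVP//B3LYP-D3(BJ)/def2-SVP in the gas phase. The blind forecast of 31.0 kcal/mol for the barrier in electronic energy above the separated molecules at ωB97M-V/def2-TZVP//B3LYP-D3(BJ)/def2-SVP in the gas phase proved 0.3 kcal/mol too high, which counts as a hit.

Now the kind of energy. Zero-point energy is the vibrational energy that a molecule keeps even in its lowest vibrational state. Adding this term gives a 32.2 kcal/mol barrier above the separated molecules, in electronic energy with zero-point energy at ωB97M-V/def2-TZVP//B3LYP-D3(BJ)/def2-SVP in the gas phase. The next kind of energy yields a 31.3 kcal/mol barrier above the separated molecules, in enthalpy at ωB97M-V/def2-TZVP//B3LYP-D3(BJ)/def2-SVP in the gas phase. Free energy comes in with a 46.0 kcal/mol barrier above the separated molecules, in free energy (harmonic, 1 atm) at ωB97M-V/def2-TZVP//B3LYP-D3(BJ)/def2-SVP in the gas phase. The low-mode treatment gives a 46.2 kcal/mol barrier above the separated molecules, in free energy (low modes after Grimme, 1 atm) at ωB97M-V/def2-TZVP//B3LYP-D3(BJ)/def2-SVP in the gas phase. A change of standard state brings a 44.1 kcal/mol barrier above the separated molecules, in free energy (harmonic, 1 M) at ωB97M-V/def2-TZVP//B3LYP-D3(BJ)/def2-SVP in the gas phase. The low-mode treatment at that standard state brings a 44.3 kcal/mol barrier above the separated molecules, in free energy (low modes after Grimme, 1 M) at ωB97M-V/def2-TZVP//B3LYP-D3(BJ)/def2-SVP in the gas phase.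

Now the starting point of the count. A second zero gives a 34.4 kcal/mol barrier above the complex of the two partners, in electronic energy at ωB97M-V/def2-TZVP//B3LYP-D3(BJ)/def2-SVP in the gas phase. The same zero in free energy gives a 39.1 kcal/mol barrier above the complex of the two partners, in free energy (harmonic, 1 M) at ωB97M-V/def2-TZVP//B3LYP-D3(BJ)/def2-SVP in the gas phase.

The step leads to the bridged product. The path ends with a 0.5 kcal/mol reaction energy between the minima at the two ends of the path, in electronic energy at ωB97M-V/def2-TZVP//B3LYP-D3(BJ)/def2-SVP in the gas phase. The geometry method gives a 6.3 kcal/mol reaction energy between the minima at the two ends of the path, in electronic energy at B3LYP-D3(BJ)/def2-SVP in the gas phase. The final figure is a -3.2 kcal/mol reaction energy between the separate, relaxed molecules of the two sides, in electronic energy at ωB97M-V/def2-TZVP//B3LYP-D3(BJ)/def2-SVP in the gas phase. The blind forecast of -9.0 kcal/mol for the reaction energy in electronic energy between the separate, relaxed molecules of the two sides at ωB97M-V/def2-TZVP//B3LYP-D3(BJ)/def2-SVP in the gas phase proved 5.8 kcal/mol too low.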